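How do these two molecules join up, and which bonds change along the way?

Let us start at the reactant end and read the two molecules as drawn, atom by atom: `CCC[N-:7]/[N+:3](C)=[N:5]/C` and `C[CH:2]=[CH2:8]`. The whole step is `CCC[N-:7]/[N+:3](C)=[N:5]/C.C[CH:2]=[CH2:8]>>CCC[N:7]1[N:3](C)[N:5](C)[CH2:8][C@@H:2]1C`. The step drawn here, read from left to right, is a 1,3-dipolar cycloaddition of an azimine to an alkene.

Take the nitrogen compound `CCC[N-:7]/[N+:3](C)=[N:5]/C` to begin with. Three nitrogens stand in a chain: N7, N3 and N5. N7 carries the propyl group and the negative charge. N3, in the middle, carries a methyl group and the positive charge. N5 carries the other methyl group and is joined to N3 by a double bond. In the alkene `[CH2:8]=[CH:2]C`, C2 and C8 are joined by a double bond; C2 carries the methyl group, and C8 is the methylene end.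

Now look at the right-hand side of the arrow. The product `CCC[N:7]1[C@@H:2](C)[CH2:8][N:5](C)[N:3]1C` holds a ring of five atoms: N7, N3, N5, C8 and C2. Two bonds form to close it, N5-C8 and N7-C2. So each end of the nitrogen chain is joined to one carbon of the alkene: N5 to the methylene end C8, and N7 to C2, the carbon with the methyl group. N5-N3 drops to a single bond, and so does C8-C2. The transition state on this path is the endo one, with methyl as the reference group.

Two conventions come in here. Unless the sentence names something else, read every energy as electronic energy at B3LYP-D3(BJ)/def2-SVP in the gas phase and every barrier as measured from the complex of the two partners. Bond orders are Wiberg bond orders in the IAO basis.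

Take the atom pairs N5 and C8, and N7 and C2. How far apart do they stand on the climb, and what bond order links them? 24% into the stretch of the path in which the bonds change, the electronic energy at B3LYP-D3(BJ)/def2-SVP in the gas phase stands at 14.6 kcal/mol above the complex of the two partners; N5-C8 is 2.39 Å long (bond order 0.14), N7-C2 is 2.44 Å long (0.13).

Next comes the saddle point itself. Where on the path does the transition state lie? The transition state is reached at 50% of the stretch of the path in which the bonds change. And how high is it? The calculation gives this step a barrier of 20.8 kcal/mol above the complex of the two partners, in electronic energy at B3LYP-D3(BJ)/def2-SVP in the gas phase. Beside that stands a barrier of 23.4 kcal/mol above the complex of the two partners, in electronic energy at ωB97M-V/def2-TZVP//B3LYP-D3(BJ)/def2-SVP in the gas phase. How far have the two forming bonds come there? At the transition state the two forming bonds stand, on average, at 41% of their change in bond order; under 40% counts as early and over 60% as late, so it is central; the per cent of the stretch measures something else, the place on the way. Do N5-C8 and N7-C2 change together or one after the other? Along the path N5-C8 and N7-C2 change together.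

Now look once more at the same two bonds, N5-C8 and N7-C2. 99% into the stretch of the path in which the bonds change, the electronic energy at B3LYP-D3(BJ)/def2-SVP in the gas phase stands at 12.8 kcal/mol below the complex of the two partners; N5-C8 is 1.56 Å long (bond order 0.95), N7-C2 is 1.61 Å long (0.91).

The path goes on beyond the point at 99% of that stretch: the energy there is still 11.3 kcal/mol above the minimum at the product end of the path. The step carries a -24.1 kcal/mol reaction energy between the minima at the two ends of the path, in electronic energy at B3LYP-D3(BJ)/def2-SVP in the gas phase.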